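How do these two molecules join into a ring, and how high is the barrier for that step?

Let us start with the drawing, atom by atom: `[NH:6]=[NH+:7][NH-:3].CO[CH:4]=[CH2:1]>>CO[C@@H:4]1[NH:3][NH:7][NH:6][CH2:1]1`.

The left partner, `[NH:6]=[NH+:7][NH-:3]`, is a chain of three nitrogens, and each of them carries one hydrogen. Nothing else hangs on that chain. N6 stands at one end and is drawn with a double bond to N7, the middle atom. N7 bears a formal positive charge. N3 stands at the other end, joined to N7 by a single bond, and bears a formal negative charge. The two formal charges cancel, so the molecule is neutral overall.

The right partner, `[CH2:1]=[CH:4]OC`, has two carbons joined by a double bond. C1 is the methylene end, with two hydrogens and no other group. C4 carries one hydrogen and the methoxy group, so an oxygen sits directly on a reacting atom, and the methyl group hangs on that oxygen.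

Now look to the right of the arrow. The product `CO[C@H:4]1[CH2:1][NH:6][NH:7][NH:3]1` has a ring of five atoms: C4, N3, N7, N6, C1, and back to C4. Every atom of both partners is still there, and every nitrogen still has its one hydrogen, so no hydrogen has moved. The methoxy group stays on C4, and C1 remains a methylene group. C4 is now a stereocentre, and the formal charges are gone.

Reading the new connections, two bonds form. N6-C1 forms at the methylene end. N3-C4 forms at the carbon with the methoxy group. So the end of the chain with the double bond goes to the bare carbon, and the end with the negative charge goes to the carbon with the oxygen. N7 keeps its two nitrogen neighbours on both sides of the arrow. The transition state of this step is endo, and at it the reacting atoms form a ring of five atoms.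

Each number in a solvent rests on single points at the gas-phase geometries, in electronic energy at B3LYP-D3(BJ)/def2-SVP, and is set against the gas phase; the barrier is counted from the complex of the two partners; up to 0.5 kcal/mol counts as about the same. The calculation finds a barrier of 20.7 kcal/mol in the gas phase. For acetonitrile, the conductor-like model raises the barrier by 1.0 kcal/mol; SMD lowers it by 0.1 kcal/mol: the second counts as about the same as in the gas phase. For toluene, the conductor-like model raises the barrier by 0.6 kcal/mol; SMD lowers it by 0.7 kcal/mol. Acetonitrile and toluene leave the barrier 0.4 kcal/mol apart, which counts as about the same, both in the conductor-like model. The charges are IAO charges. As drawn, the labelled atoms are the nitrogens N3, N6 and N7 and the carbons C1 and C4: N6-C1 forms, N3-C4 forms, N6-N7 drops to a single bond and C1-C4 drops to a single bond. At the transition state the labelled atoms bear 0.38 e less charge, signs aside, than at the reactant end of the path. Take the 7,221 steps computed alike whose labelled atoms bear over 0.10 e less charge, signs aside, at the transition state: in every 100 of them acetonitrile in the conductor-like model lowers the barrier in 31, leaves it about the same in 37 and raises it in 32; this step is among the 32 with the higher barrier; in SMD acetonitrile leaves this step's barrier about the same.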